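Let me start at the reactant end, with the two molecules as drawn. The reaction is `Fc1ccc([C:1]#[N+:4][CH2-:2])cc1.COC(=O)OC[C:5]#[CH:7]>>COC(=O)OC[C:5]1=[CH:7][C:1](c2ccc(F)cc2)=[N:4][CH2:2]1`. As drawn, from left to right, this step is a 1,3-dipolar cycloaddition of a nitrile ylide to an alkyne.

I read the partners one at a time. The ylide is `Fc1ccc([C:1]#[N+:4][CH2-:2])cc1`. C1 carries the fluorophenyl ring. N4 stands between C1 and C2, and it holds a formal positive charge. C2 is a methylene end with two hydrogens and a formal negative charge. So the ylide has two carbon ends, C1 and C2, with N4 in the middle.

The alkyne is `COC(=O)OC[C:5]#[CH:7]`. C5 and C7 are joined by a triple bond. C7 holds one hydrogen. C5 holds a methylene that carries the methyl carbonate group.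

Now the product, `COC(=O)OC[C:5]1=[CH:7][C:1](c2ccc(F)cc2)=[N:4][CH2:2]1`. I trace its ring atom by atom: C5, C7, C1, N4, C2, and back to C5. The drawn product has a five-membered ring. The formal charges are gone. Two bonds form: C1-C7 and C2-C5. Between C5 and C7 the drawing goes from a triple bond to a double bond, and it does the same between C1 and N4. C7 keeps its hydrogen. The fluorophenyl ring stays on C1, and the carbonate side chain stays on C5. C2 and N4 stay joined.

That settles what I have to watch. I fix my terms and walk the path. Read every energy as electronic energy at B3LYP-D3(BJ)/def2-SVP in the gas phase unless the sentence names something else, and every barrier as measured from the complex of the two partners. Also, by bond order is meant the Wiberg bond order in the IAO basis.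

I look at two pairs of atoms: C1 with C7, and C2 with C5. At 1% of the stretch of the path in which the bonds change the electronic energy at B3LYP-D3(BJ)/def2-SVP in the gas phase is 5.8 kcal/mol above the complex of the two partners, with C1-C7 at 2.68 Å (bond order 0.07), C2-C5 at 2.97 Å (0.05).

How high is the barrier? The climb comes out as an 8.0 kcal/mol barrier in electronic energy above the complex of the two partners at B3LYP-D3(BJ)/def2-SVP in the gas phase. Beside it stands a 9.9 kcal/mol barrier in electronic energy above the complex of the two partners at ωB97M-V/def2-TZVP//B3LYP-D3(BJ)/def2-SVP in the gas phase.

Where on the path does the transition state lie? The transition state is reached at 29% of the stretch of the path in which the bonds change.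

How far have the two forming bonds come there? Early or late is judged here by the bond orders: on average the two forming bonds have come 18% of their way at the transition state (early under 40%, late over 60%), which makes it early; the place on the way, in per cent of the stretch, is a second measure. The path has a single stage.

I return to C1-C7 and C2-C5. At 97% of the stretch of the path in which the bonds change the electronic energy at B3LYP-D3(BJ)/def2-SVP in the gas phase is 60.1 kcal/mol below the complex of the two partners, with C1-C7 at 1.68 Å (bond order 0.99), C2-C5 at 1.58 Å (0.97). The point at 97% of that stretch is not the path's end: its energy stands 31.2 kcal/mol above the minimum at the product end of the path. The calculation finds a -91.3 kcal/mol reaction energy in electronic energy between the minima at the two ends of the path at B3LYP-D3(BJ)/def2-SVP in the gas phase.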